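As drawn, `N#Cc1cccc(/[N:6]=[CH:4]/[C:3]2=[C:1]([CH3:7])CCC2)c1>>N#Cc1cccc([NH:6]/[CH:4]=[C:3]2/CCC[C:1]2=[CH2:7])c1` carries a phenyl ring on N6, with a cyano group meta to the ring carbon bonded to N6, and a methyl group, C7, on C1. As drawn, from left to right, this step is a [1,5] sigmatropic shift of hydrogen from a methyl group, cis to the imine carbon and facing the lone pair of nitrogen, to the nitrogen of a 1-azadiene, giving a dienamine. The reactant `[CH3:7][C:1]1=[C:3](/[CH:4]=[N:6]/c2cccc(C#N)c2)CCC1` is an imine in which N6, doubly bonded to C4, bears the aryl ring and no hydrogen. C4 carries one hydrogen and is singly bonded to C3. C3 and C1 are the two alkene carbons of a five-membered carbocycle, and the remaining three ring atoms are methylene groups. The atoms N6, C4, C3, C1 and C7 are linked in that sequence, with double and single bonds alternating along the way, and H7 is one of the three hydrogens on C7. In the step, H7-C7 breaks and H7-N6 forms. Along the same atoms, C4-N6 drops to a single bond, C3-C4 rises to a double bond, C1-C3 drops to a single bond and C7-C1 rises to a double bond. The product `[CH2:7]=[C:1]1CCC/[C:3]1=[CH:4]/[NH:6]c1cccc(C#N)c1` has its two carbon-carbon double bonds on neighbouring ring carbons, each outside the five-membered ring; C7 is now a methylene end, and N6 bears the former H7, the aryl ring and C4. On geometries from B3LYP-D3(BJ)/def2-SVP throughout: electronic energies in the gas phase, with barriers from the reactant at its lowest located minimum. This step's barrier reads 28.4 kcal/mol at B3LYP-D3(BJ)/def2-SVP and 33.0 kcal/mol at ωB97M-V/def2-TZVP, a move by +4.6 kcal/mol. In its class the 193 steps computed alike have a median move of +4.1 kcal/mol; eight of ten of those steps lie between +3.4 kcal/mol and +4.7 kcal/mol: this step lies inside that span. Take the barrier at B3LYP-D3(BJ)/def2-SVP of a next step computed alike and add the median of its class; the barrier at ωB97M-V/def2-TZVP should lie within 0.7 kcal/mol of that: among the steps counted the allowance covered eight of ten or more. By themselves this step's two barriers differ by 4.6 kcal/mol; the sum with the median is 32.5 kcal/mol, 0.5 kcal/mol the distance left: within the allowance. This step belongs to the 193 steps counted.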